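`O=C1[NH:7][CH:4]=[N:3][CH2:9]1`

Let us put the bonds on the board. C4-H4 breaks, C9-H9 breaks, and H9-H4 forms. The starting ring is `O=C1[NH:7][CH:4]=[N:3][CH2:9]1`, and what leaves it is `[H][H]`, with `[O-]C1=[CH:9][N:3]=[C:4]=[NH+:7]1` staying as the heavy fragment.

We read the drawing slowly. H4 sits on C4, the carbon between N3 and N7. H9 is one of the hydrogens on C9, the ring carbon next to the carbonyl group. N3 lies between these two carbons, so the two hydrogens hang on carbons that are one atom apart. At the saddle point the reacting atoms form a ring of five atoms: H4, C4, N3, C9 and H9. In the drawn product, oxygen carries a formal negative charge and N7 a formal positive one, and C4 has double bonds to both of its nitrogen neighbours.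

Now the questions. How high is the climb to that saddle point? How much energy separates the two ends of the path? And how much does each answer move when we keep the geometries and change the level?

We need a convention for the energies, namely that barriers are counted from the minimum at the reactant end of the path; unless something else is named they are given in electronic energy, in the gas phase, at B3LYP-D3(BJ)/def2-SVP. On the geometry's own level the calculation gives a barrier of 126.6 kcal/mol in electronic energy above the minimum at the reactant end of the path at B3LYP-D3(BJ)/def2-SVP in the gas phase. For the two ends it gives a reaction energy of 91.3 kcal/mol in electronic energy between the minima at the two ends of the path at B3LYP-D3(BJ)/def2-SVP in the gas phase.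

We begin with the same functional stripped of its dispersion term. There the calculation gives a barrier of 127.5 kcal/mol in electronic energy above the minimum at the reactant end of the path at B3LYP/def2-SVP//B3LYP-D3(BJ)/def2-SVP in the gas phase. As the calculation has it, at B3LYP-D3(BJ)/def2-SVP, in electronic energy, the D3(BJ) dispersion term moves the barrier, counted from the minimum at the reactant end of the path, by 0.9 kcal/mol, which counts as about the same. For the ends of the path we find a reaction energy of 91.1 kcal/mol in electronic energy between the minima at the two ends of the path at B3LYP/def2-SVP//B3LYP-D3(BJ)/def2-SVP in the gas phase.

Next functional, next basis set. Here the calculation gives a barrier of 133.0 kcal/mol in electronic energy above the minimum at the reactant end of the path at M06-2X/def2-TZVP//B3LYP-D3(BJ)/def2-SVP in the gas phase. By the calculation, going from B3LYP-D3(BJ)/def2-SVP to M06-2X/def2-TZVP//B3LYP-D3(BJ)/def2-SVP, in electronic energy in the gas phase, raises the barrier, counted from the minimum at the reactant end of the path, by 6.4 kcal/mol. Alongside it we write a reaction energy of 90.4 kcal/mol in electronic energy between the minima at the two ends of the path at M06-2X/def2-TZVP//B3LYP-D3(BJ)/def2-SVP in the gas phase.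

One functional remains on our board. The calculation gives a barrier of 130.0 kcal/mol in electronic energy above the minimum at the reactant end of the path at ωB97M-V/def2-TZVP//B3LYP-D3(BJ)/def2-SVP in the gas phase. For the two ends it gives a reaction energy of 88.9 kcal/mol in electronic energy between the minima at the two ends of the path at ωB97M-V/def2-TZVP//B3LYP-D3(BJ)/def2-SVP in the gas phase. As for the shift, the calculation shows that going from B3LYP-D3(BJ)/def2-SVP to ωB97M-V/def2-TZVP//B3LYP-D3(BJ)/def2-SVP, in electronic energy in the gas phase, raises the barrier, counted from the minimum at the reactant end of the path, by 3.4 kcal/mol.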